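Put yourself in the seat of somebody who has only the drawings. The forecaster pictured two hydrogens handed from `NN` to the carbon-nitrogen double bond of `[H]/N=C(\N)ON`. Before we hear more of that reasoning, read the drawings yourself. What has to change? In the labelled reaction `[H]/[N:6]=[C:4](\N)ON.[NH2:1][NH2:2]>>NO[CH:4](N)[NH2:6].[H]/[N:1]=[N:2]/[H]` you can see it. N2-H2 breaks and N1-H1 breaks on the hydrazine side. C4-H2 forms and N6-H1 forms on the other reactant. The products are `NO[CH:4](N)[NH2:6]` and `[H]/[N:1]=[N:2]/[H]`. The reacting atoms N1, N2, H2, C4, N6 and H1 make up a ring of six atoms at the transition state.

Now the barrier. The forecaster reasoned that hydrazine gives up hydrogen less willingly than diazene does. It reasoned further that the ring has to carry two partly broken bonds from nitrogen to hydrogen at once. The climb should therefore come out above what diazene reductions usually ask.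

What about the two hydrogens? The forecaster thought that H1 sits between two nitrogens that bind hydrogen about equally well. It argued that N6 is basic and fed with electron density by its neighbouring groups, so that the new bond to H1 should be fairly short at the saddle point. For H2 the forecaster reasoned that the bond to carbon can only grow as C4 pyramidalises, so that the bond from N2 to H2 should be less stretched.

And where should the transition state sit? The forecaster assumed that the cost of dehydrogenating hydrazine and the return from saturating the double bond would roughly cancel. With the two sides close in energy and a cyclic arrangement, it expected a central transition state.

Bond orders (Wiberg, IAO basis) and IAO charges are ours, at B3LYP-D3(BJ)/def2-SVP on the geometries of the RGD1 data set. The saddle point and the energies are that set's own: electronic energies at B3LYP-D3/TZVP in the gas phase, each side as the set optimised it, each molecule on its own. The set assigned the saddle point to this reaction with a trained classifier, and it reports no path followed from it at a DFT level.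

Take H1, the hydrogen between the two nitrogens. The optimised saddle point has an N6-H1 distance of 1.16 Å at the transition state. On that distance, the forecast of 1.26 Å for N6-H1 was 0.10 Å too long, which counts as a hit. The bond that H1 leaves shows an N1-H1 distance of 1.43 Å.

Now turn to H2. What does its old bond look like? In the same structure you find an N2-H2 distance of 1.19 Å. The forecast of 1.36 Å for N2-H2 was 0.17 Å too long. Its new partner C4 stands off at a C4-H2 distance of 1.53 Å.

How do the two hydrogens compare in bond order? Look at the forming pair: the bond order of C4-H2 at the transition state, 0.30, is smaller than that of N6-H1, 0.59. For the breaking pair, the bond order of N1-H1 at the transition state, 0.33, is smaller than that of N2-H2, 0.62. The remaining two bonds of the ring show a bond order of 1.33 for N2-N1 at the transition state and a bond order of 1.32 for C4-N6.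

You can put the same picture in shares of change. For H1, N6-H1 stands at 64% of its change in bond order, and N1-H1 stands at 64% of its change in bond order. For H2, C4-H2 stands at 33% of its change in bond order, and N2-H2 stands at 34% of its change in bond order. The index that gathers these into one figure is a synchronicity of 0.79 at the transition state. And the mean? On average the four forming and breaking bonds stand at 49% of their change in bond order at the transition state. On the place of the saddle point between the two sides: the blind forecast that the transition state would be central holds: this is a central transition state.

That leaves the energies. How do the two sides stand to each other? The calculation gives a reaction energy that comes to 14.7 kcal/mol. At this level, with each molecule on its own, that is further uphill than the forecaster's guess of two sides close in energy. For the back reaction you have a 29.2 kcal/mol reverse barrier above the separate products. In the forward direction the data set has a 43.9 kcal/mol barrier above the separate reactants. As for the height, the blind forecast of 38.0 kcal/mol for the barrier was 5.9 kcal/mol too low. A second calculation, at the more reliable ωB97M-V/def2-TZVP//B3LYP-D3(BJ)/def2-SVP and with each molecule at its lowest located minimum, gives this step a forward barrier of 57.8 kcal/mol.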